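Which groups sit on or next to the reacting atoms? The step is drawn as `C/[C:8](=[CH:2]/[C:7](c1ccccc1F)=[O:4])[O:1][CH:6]=O>>C[C:8](/[CH:2]=[C:7](/c1ccccc1F)[O:4][CH:6]=O)=[O:1]`. On the left side, C8 bears a methyl group and O1, C7 bears an ortho-fluorophenyl group and O4, and C2, which joins C8 to C7, bears one hydrogen. O1 carries a formyl group through C6, and C6 bears a hydrogen and a doubly bonded oxygen of its own.

The step drawn here, read from left to right, is a 1,5-shift of an acyl group between the two oxygens of an enol ester of a 1,3-dicarbonyl compound.

How are the atoms between O1 and O4 bonded in the reactant? C8-O1 is a single bond, C2-C8 a double bond, C7-C2 a single bond and O4-C7 a double bond. O1 is bonded to both C8 and C6, and O4 to C7 alone.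

Which bonds are made and lost at C6? O1-C6 breaks and O4-C6 forms, one bond lost and one new bond, both at the same carbon. The doubly bonded oxygen and the hydrogen on C6 are the same on both sides of the arrow.

What happens to the bonds between O1 and O4? C8-O1 rises to a double bond and C7-C2 rises to a double bond, while O4-C7 drops to a single bond and C2-C8 drops to a single bond.

What is new in the product? C8 now bears a ketone oxygen, O1, beside its methyl group, and C7 bears the ester oxygen O4, with the formyl group on it, beside the ortho-fluorophenyl group. The two ends of the chain carry different groups, so the product is an isomer of the reactant and a different compound.

Counted from the reactant at its lowest located minimum; in this class one molecule passes through the saddle point; all at B3LYP-D3(BJ)/def2-SVP in the gas phase, the geometries and harmonic frequencies too. The energy that vibrations keep at absolute zero, the zero-point energy, differs between starting point and saddle point: that difference is added. A correction of -0.2 kcal/mol leads from 10.4 kcal/mol in electronic energy to 10.2 kcal/mol with zero-point energy. 213 reactions of the class are counted: their median correction is -0.5 kcal/mol, and four of five run from -0.9 kcal/mol to -0.3 kcal/mol. What to try on a further reaction of the class: take off 0.5 kcal/mol, allow a margin of 0.4 kcal/mol; at least four cases in five stayed inside that. Here: 9.9 kcal/mol with the median correction, 10.2 kcal/mol by the calculation: 0.3 kcal/mol apart, inside the margin.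

How often such an estimate holds was counted on some computed cases of the class; for further cases it may hold less often.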